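`C[N+:6]([B-:5](F)(F)[CH2:8][C:3](C(F)F)=[CH2:7])=[CH2:9]`

Two bonds to track, C7-C9 to make and C8-B5 to break, in this reaction: `C[N+:6]([B-:5](F)(F)[CH2:8][C:3](C(F)F)=[CH2:7])=[CH2:9]>>C[N:6]([B:5](F)F)[CH2:9][CH2:7][C:3](C(F)F)=[CH2:8]`. Reading the left side: B5 carries two fluorines and the methylene carbon C8, and C8 is bonded to C3. C3 bears the difluoromethyl group and a double bond to the terminal methylene C7. B5 is also bonded to N6, which carries a methyl group and a double bond to the methylene C9. Formal charges are plus on N6 and minus on B5; the product `[CH2:8]=[C:3]([CH2:7][CH2:9][N:6](C)[B:5](F)F)C(F)F` has neither. The allyl unit C8, C3, C7 lets go of boron at C8 and takes hold of C9 at C7. Along the way C3-C8 rises to a double bond, C7-C3 drops to a single bond, and N6-C9 drops to a single bond. Walking round B5, C8, C3, C7, C9, N6 and back to B5 gives the ring of six reacting atoms.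

Both paths make and break exactly these bonds, and both start and end at the same structures. The fork lies in the shape of that ring at the saddle point: one path is the allyl shift over the boat, the other the allyl shift over the chair, with the six atoms lying roughly as in the boat or the chair form of cyclohexane. Three questions are open. How high is each barrier? How far have C7-C9 and C8-B5 come at each saddle point? Does any distance at the saddle point go with the barrier?

Boat path first. Its saddle point has 2.14 Å for C7-C9 and 1.93 Å for C8-B5 at the transition state of the allyl shift over the boat path. For progress along the bonds, by bond order is meant the Wiberg bond order in the IAO basis, at B3LYP-D3(BJ)/def2-SVP. On this path, C7-C9 and C8-B5 are about equally far along at the transition state of the allyl shift over the boat path. Now the chair path, whose saddle point has 2.08 Å for C7-C9 and 1.81 Å for C8-B5 at the transition state of the allyl shift over the chair path.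

Now the heights. Unless something else is named, barriers are counted from the reactant at its lowest located minimum and given in electronic energy, in the gas phase, at ωB97M-V/def2-TZVP//B3LYP-D3(BJ)/def2-SVP. In the calculation, from the allyl shift over the chair path to the allyl shift over the boat path the barrier in electronic energy above the reactant at its lowest located minimum at ωB97M-V/def2-TZVP//B3LYP-D3(BJ)/def2-SVP in the gas phase goes up by 9.1 kcal/mol, from 11.3 kcal/mol to 20.4 kcal/mol. The allyl shift over the chair path is favoured over the allyl shift over the boat path, of the paths computed. Beside that stands a second pair: the barrier in electronic energy above the reactant at its lowest located minimum at B3LYP-D3(BJ)/def2-SVP in the gas phase on the allyl shift over the boat path, 15.0 kcal/mol, is higher than that on the allyl shift over the chair path, 7.5 kcal/mol. At the product end, the reaction energy in electronic energy between the reactant and the product, each at its lowest located minimum at ωB97M-V/def2-TZVP//B3LYP-D3(BJ)/def2-SVP in the gas phase on the allyl shift over the chair path, -22.1 kcal/mol, and that on the allyl shift over the boat path, -22.1 kcal/mol, are about the same.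

Next, what sets the two saddle points apart. For the forming bond, the share of its change in bond order that C7-C9 has made at the transition state of the allyl shift over the chair path, 43%, and that at the transition state of the allyl shift over the boat path, 42%, are about the same. For the breaking bond, the share of its change in bond order that C8-B5 has made at the transition state of the allyl shift over the chair path, 30%, is smaller than that at the transition state of the allyl shift over the boat path, 42%. Along the path, the transition state of the allyl shift over the chair path is early, and the transition state of the allyl shift over the boat path is central.

Does the barrier go along with the C8-B5 distance at the transition state? In this pair the lower barrier in electronic energy above the reactant at its lowest located minimum at ωB97M-V/def2-TZVP//B3LYP-D3(BJ)/def2-SVP in the gas phase goes with the shorter C8-B5 distance at the transition state.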